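I begin with the drawing of compound P: `c1c[n:7][c:1]([C:5]([N:2]2[CH2:4]C(Oc3cc(cnc3)N3C(c4cc(Cl)ccc4C3=O)(C)C)[CH2:3]2)=[O:6])c(c1)Cl`. I start at the carbon with its pair of methyl groups. I walk through the chlorinated isoindolinone, cross its nitrogen to the central pyridine, pass the ether oxygen and enter the azetidine. There I reach N2, bonded to C3, C4 and C5. C5 carries O6 and C1, and C1 belongs to a second pyridine with a chlorine on it. Now I draw compound Q: `n12c([CH2:8][N:12]([C:9]([c:13]3sc4c([cH:11]3)cccc4)=[O:14])[CH2:10]C2)cc(C(=O)NO)c1`. I start at the hydroxamic acid, walk along the pyrrole and enter the ring fused to it. There I reach N12, bonded to C8, C10 and C9. C9 carries O14 and C13, and C13 belongs to a benzothiophene.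

I compare the two moving parts. Each joins a ring nitrogen to a carbonyl carbon, and each carbonyl carbon holds an aromatic ring. In each the step is a turn about the carbon-nitrogen bond in a tertiary amide. The rings differ. N2 sits in an azetidine, while N12 sits in a ring fused to pyrrole, where C8 leads to the pyrrole and C10 leads to a methylene carbon. The aromatic groups differ too. The origin of both geometries and energies is a neural network potential, OrbMol v2. I take compound P first. Gas-phase electronic energy is meant, counted from the first minimum. I write down a barrier of 16.8 kcal/mol for compound P. A single starting conformer stands behind each barrier. C4 and C3 of compound P trade places: C4 is on the side of O6 in the starting form, C3 in the final form. C4 and C3 of compound P are alike in the drawing, so any gap between the ends comes from the shape of the rest. End minus start of compound P is 0.4 kcal/mol, too little to call one the lower. I follow the torsions now. At the top of the barrier the torsion O6-C5-N2-C4 of compound P comes to 54°; it is about 15° in the starting form and about 160° in the final form. The torsion angle O6-C5-N2-C3 of compound P is about 160° in the starting form, -48° at the top of the barrier and about 15° in the final form. At the top of the barrier C4 and C3 of compound P straddle the carbonyl plane and lean toward O6. I go on to the bonds. C5-N2 of compound P reads 1.43 Å at the top of the barrier, against 1.35 Å in the starting form and 1.35 Å in the final form. C5-O6 of compound P reads 1.20 Å at the top of the barrier, against 1.22 Å in the starting form and 1.22 Å in the final form. C5-C1 of compound P is 1.51 Å at all three points. The sum of the three bond angles at N2 of compound P is 355° in the starting form, about 320° at the top of the barrier and 354° in the final form. C5-C1 of compound P turns as well on the way. The departure from flat about C5-C1 of compound P goes from about 45° in the starting form to about 70° at the top of the barrier and to about 80° in the final form. OrbMol v2 aims to copy ωB97M-V in def2-TZVPD.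

I turn to the other drawing. Here I find a barrier of 9.9 kcal/mol for compound Q. The end minus the start of compound Q comes to 0.5 kcal/mol, and the two count as level. In the starting form C8 of compound Q stands on the side of O14, and in the final form C10 does. The torsion angle O14-C9-N12-C10 of compound Q reads 61° at the top of the barrier, against about 150° in the starting form and about 0° in the final form. In the starting form the torsion angle O14-C9-N12-C8 of compound Q is about 0°, at the top of the barrier -61°, in the final form about -150°. At the top of the barrier C8 and C10 of compound Q straddle the carbonyl plane and lean toward O14. C9-N12 of compound Q is 1.37 Å in the starting form, 1.44 Å at the top of the barrier and 1.37 Å in the final form. In the starting form C9-O14 of compound Q is 1.22 Å, at the top of the barrier 1.21 Å, in the final form 1.22 Å. C9-C13 of compound Q is 1.49 Å in the starting form, 1.47 Å at the top of the barrier and 1.49 Å in the final form. The sum of the three bond angles at N12 of compound Q reads about 330° at the top of the barrier, against 354° in the starting form and 355° in the final form. A turn about C9-C13 of compound Q comes with the motion. At the top of the barrier the departure from flat about C9-C13 of compound Q comes to about 0°; it is about 35° in the starting form and about 40° in the final form. Each molecule has a single located saddle point here, and others may exist. I set the two side by side. Compound Q passes over a barrier 6.9 kcal/mol lower than that of compound P. I look back at the two drawings, with their azetidine, fused ring, pyridine and benzothiophene. These are different molecules, so a gap in barrier need not come from the axis alone.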